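How much does the barrier of this step depend on the level of theory?

Let us begin with the drawing, before any energy comes in: `C=[C-:5][N@H+:6](C(C)(C)N)[CH:1]=C>>C=[C:5]([CH:1]=C)[NH:6]C(C)(C)N`. Look at the labelled atoms on the left. C5 carries a negative formal charge; it has a double bond to a methylene end and a single bond to N6. N6 carries a positive formal charge; it is bonded to one hydrogen, to C1, and to the carbon that bears two methyl groups and an amino group. C1 has one hydrogen and a double bond to another methylene end.

Now look at the right side. C1 is bonded to C5, and N6 still has its hydrogen and the carbon with the amino group. So C5-C1 forms and N6-C1 breaks in the same step, and the formal charges on C5 and N6 are gone.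

The saddle point of this step and the minima on both sides were optimised at B3LYP-D3(BJ)/def2-SVP. Every other level we meet is a single point on those geometries. That leaves three questions open. What does going to another level do to the barrier? How high is the barrier at each level? And what is the reaction energy at each of them?

Unless something else is named, an energy here is an electronic energy at B3LYP-D3(BJ)/def2-SVP in the gas phase, and a barrier is counted from the minimum at the reactant end of the path.

We take the other levels in the order that their names suggest: first the one that keeps the basis set of the geometry's level, then the two that differ from it in functional and in basis set. Begin with the one that keeps the basis set. Going from B3LYP-D3(BJ)/def2-SVP to B3LYP/def2-SVP//B3LYP-D3(BJ)/def2-SVP, in electronic energy in the gas phase, moves the barrier, counted from the minimum at the reactant end of the path, by 0.8 kcal/mol, which counts as about the same. And with another functional and another basis set? Going from B3LYP-D3(BJ)/def2-SVP to M06-2X/def2-TZVP//B3LYP-D3(BJ)/def2-SVP, in electronic energy in the gas phase, raises the barrier, counted from the minimum at the reactant end of the path, by 2.7 kcal/mol. The remaining level differs in the same two respects. Going from B3LYP-D3(BJ)/def2-SVP to ωB97M-V/def2-TZVP//B3LYP-D3(BJ)/def2-SVP, in electronic energy in the gas phase, raises the barrier, counted from the minimum at the reactant end of the path, by 4.7 kcal/mol.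

Those are the shifts, so now for the barriers themselves, with the geometry's own level at the head of the list. The barrier in electronic energy above the minimum at the reactant end of the path in the gas phase, always with the saddle point and the minima on both sides as optimised at B3LYP-D3(BJ)/def2-SVP, comes to 26.4 kcal/mol at B3LYP-D3(BJ)/def2-SVP, 25.6 kcal/mol at B3LYP/def2-SVP, 29.1 kcal/mol at M06-2X/def2-TZVP and 31.2 kcal/mol at ωB97M-V/def2-TZVP.

The reaction energies come in the same order of levels. For the whole step, the geometry's own level comes first, with a reaction energy of -69.2 kcal/mol in electronic energy between the minima at the two ends of the path at B3LYP-D3(BJ)/def2-SVP in the gas phase. Next comes a reaction energy of -70.8 kcal/mol in electronic energy between the minima at the two ends of the path at B3LYP/def2-SVP//B3LYP-D3(BJ)/def2-SVP in the gas phase. The third value is a reaction energy of -64.6 kcal/mol in electronic energy between the minima at the two ends of the path at M06-2X/def2-TZVP//B3LYP-D3(BJ)/def2-SVP in the gas phase. The step closes with a reaction energy of -64.1 kcal/mol in electronic energy between the minima at the two ends of the path at ωB97M-V/def2-TZVP//B3LYP-D3(BJ)/def2-SVP in the gas phase.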